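`C=CC[N+:2](=[CH2:9])[O-:6].CC(=O)N[CH:5]=[CH2:1]`

Student: When this nitrone adds to the enamide, how do I follow the ring closure along its path, and where does the top of the climb lie?

Tutor: Begin with the ring of atoms in which the bonds change. It has five members: C9, N2 and O6 from the nitrone `C=CC[N+:2](=[CH2:9])[O-:6]`, and C5 and C1 from the alkene `CC(=O)N[CH:5]=[CH2:1]`. In the nitrone, C9 is a methylene end doubly bonded to N2, N2 carries the formal positive charge and the allyl group, and O6 carries the formal negative charge. In the other partner, C5 bears the acetamide nitrogen and C1 is the terminal methylene carbon. The product is `C=CC[N:2]1[CH2:9][C@H:5](NC(C)=O)[CH2:1][O:6]1`, a saturated ring with nitrogen and oxygen side by side.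

Read the changes off the drawings. C9-C5 forms, and O6-C1 forms. C9-N2 drops to a single bond, and C5-C1 drops to a single bond. The allyl group on N2 and the acetyl group keep their bonding as drawn. The shape of the transition state in the calculation is exo.

That leaves three questions. How high is the climb? Where on the path does the transition state lie? And how far has each of the two new bonds come when the top is reached?

Two conventions come in at this stage. On the energies, what follows is electronic energy at B3LYP-D3(BJ)/def2-SVP in the gas phase wherever nothing else is named, with each barrier counted from the complex of the two partners. On the bonding, the bond orders are of Wiberg's kind, in the IAO basis.

Now walk from the reactant end. What to look at in the molecule is the pair of gaps that must close, one between the two carbons and one between oxygen and carbon. In the computed path, 24% into the stretch of the path in which the bonds change, the electronic energy at B3LYP-D3(BJ)/def2-SVP in the gas phase stands at 17.1 kcal/mol above the complex of the two partners; C9-C5 is 2.50 Å long (bond order 0.11), O6-C1 is 2.36 Å long (0.12).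

Next, look for the top. According to the calculation, the transition state lies at 54% of the stretch of the path in which the bonds change. Keep your eye on the same two contacts there: 54% into the stretch of the path in which the bonds change, the electronic energy at B3LYP-D3(BJ)/def2-SVP in the gas phase stands at 24.2 kcal/mol above the complex of the two partners; C9-C5 is 2.13 Å long (bond order 0.42), O6-C1 is 2.06 Å long (0.40). As for the two new bonds, at the transition state, C9-C5 and O6-C1 are about equally far along. Each has its own midpoint on the path as well: C9-C5 is half changed at 58% of the stretch of the path in which the bonds change, and O6-C1 is half changed at 60% of that stretch. On the position of the top, judged by how far the bond changes have come, the transition state is central. On the outline of the whole profile, the path has a single stage.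

So to your question on the height. The optimised saddle point stands for a 24.2 kcal/mol barrier in electronic energy above the complex of the two partners at B3LYP-D3(BJ)/def2-SVP in the gas phase. A second energy on the same geometry yields a 24.9 kcal/mol barrier in electronic energy above the complex of the two partners at ωB97M-V/def2-TZVP//B3LYP-D3(BJ)/def2-SVP in the gas phase.

What remains is the product end of the stretch. Look once again at the two contacts, now as bonds of the ring: 99% into the stretch of the path in which the bonds change, the electronic energy at B3LYP-D3(BJ)/def2-SVP in the gas phase stands at 5.1 kcal/mol below the complex of the two partners; C9-C5 is 1.62 Å long (bond order 0.92), O6-C1 is 1.57 Å long (0.89).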